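`FC(F)(F)[C:9]1=[C:5](C(F)(F)F)[C@:1]2(c3ccco3)O[C@H:8]1[CH:4]=[CH:6]2>>FC(F)(F)[C:9]#[C:5]C(F)(F)F.c1coc(-[c:1]2o[cH:8][cH:4][cH:6]2)c1`

`COC(=O)C[C@:1]12O[C@H:8]([CH:4]=[CH:6]1)[C:9](C(F)(F)F)=[C:5]2C(F)(F)F>>COC(=O)C[c:1]1o[cH:8][cH:4][cH:6]1.FC(F)(F)[C:9]#[C:5]C(F)(F)F`

Taken from left to right as drawn, each of the two reactions is a retro-Diels-Alder loss of an alkyne from a 7-oxanorbornadiene to a furan.

The single change between the two structures is the group on C1: a 2-furyl group in the 2-furyl member, a (methoxycarbonyl)methyl group in the (methoxycarbonyl)methyl member. On the left-hand side of each reaction stands one molecule, in which the bridgehead atoms C1 and C8 are linked through the oxygen atom, through C6 and C4, and through C5 and C9; C6-C4 and C9-C5 are drawn as double bonds, and C5 and C9 each carry a trifluoromethyl group. On the right-hand side stand two molecules: the alkyne with C9 and C5, and a furan whose ring runs through C1, C6, C4, C8 and the oxygen atom. Two bonds are gone: C1-C5 breaks and C8-C9 breaks. The right-hand side holds no bond between atoms that are unbonded on the left-hand side. Within the alkyne, C9-C5 becomes a triple bond; within the furan, C1-C6 rises to a double bond, C4-C8 rises to a double bond, and C6-C4 drops to a single bond. The changed group stands on C1 on both sides, directly on an atom whose bonds change: the left-hand C1 is the bridgehead end of C1-C5, the right-hand C1 is the furan carbon next to the oxygen atom. In the 2-furyl member C1 is bound to a carbon of the group's own furan ring, next to that ring's oxygen atom. In the (methoxycarbonyl)methyl member C1 is bound to a methylene carbon, and the ester group stands on that methylene carbon.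

A difference of 1.0 kcal/mol or less is too close to call; above that, the lower reaction energy is the more negative or less positive one; both reaction energies are defined alike: the difference between the separate, relaxed molecules of the two sides, with the left-hand side subtracted; the same structures, those optimised in the gas phase, are used in both media; the reaction energies compared are electronic ones, from the single level B3LYP-D3(BJ)/def2-SVP. In the gas phase the 2-furyl member shows a reaction energy of 19.0 kcal/mol, the (methoxycarbonyl)methyl member one of 25.8 kcal/mol; the 2-furyl member's reaction energy is the lower of the two, by 6.8 kcal/mol. Taken in a conductor-like polarizable continuum model of toluene, the reaction energy is 19.5 kcal/mol in the 2-furyl member's case and 26.3 kcal/mol in the (methoxycarbonyl)methyl member's; the two differ by 6.8 kcal/mol, with the 2-furyl member the lower. The difference, the (methoxycarbonyl)methyl member's reaction energy less the 2-furyl member's, is itself a reaction energy: that of a formal exchange, the (methoxycarbonyl)methyl member's reaction run forwards and the 2-furyl member's run backwards. As the medium changes, the 2-furyl member's reaction energy shifts by +0.5 kcal/mol, the (methoxycarbonyl)methyl member's by +0.5 kcal/mol; the difference is +6.8 kcal/mol both times: unchanged to the tenth. For this class the count runs over 202 pairs, which draw on 157 reactions: one reaction energy shifts by 0.6 kcal/mol and a pair's difference by 0.2 kcal/mol (median sizes); in eight pairs out of ten the difference changes by 0.4 kcal/mol at most; a lower member is named in the gas phase in 108 pairs; in the conductor-like model of toluene that member stays lower in 101, gives way in none, and the call is too close in 7; this pair is one of the pairs counted for the class. Looking ahead to the next pair of this class, estimate the difference in the conductor-like model of toluene by the one in the gas phase; eight times out of ten the two lie within 0.4 kcal/mol; of the 108 ranked pairs the ranking survives in 101; a difference changes by 0.2 kcal/mol in the median, a reaction energy on its own shifts by 0.6 kcal/mol: at least twice as much; the accuracy of the continuum model is not what these counts test. In this pair the difference is the same to the tenth at both settings, within the rule's 0.4 kcal/mol; and the 2-furyl member keeps the lower reaction energy from the gas phase to the conductor-like model of toluene.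

How often such an estimate holds was counted on some computed cases of the class; for further cases it may hold less often.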